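In the step `C[Si-:6](C)[S@H+:9]CCc1ccc(F)cc1>>C[SiH:6](C)[S:9]CCc1ccc(F)cc1`, what does it take to make Si6-H9 and break S9-H9, and what should I look for on each side?

As drawn, from left to right, this step is a shift of a hydrogen from sulfur to silicon in the Lewis adduct of a silylene with a single thiol molecule, the second half of the insertion into the S-H bond, computed in the gas phase.

Start with the two bonds you named, since everything in this step happens around them. Si6-H9 is the new bond on the product side, and S9-H9 is the bond that is gone from it. One bond forms and one breaks, and H9 is the atom common to both.

Now look at the left side, `C[Si-:6](C)[SH+:9]CCc1ccc(F)cc1`, which is a single molecule. Two methyl groups sit on Si6. The group on S9 is a chain of two methylene units that ends in a benzene ring, with fluorine para to the chain. Si6 bears a formal negative charge and S9 a formal positive charge, and the molecule as a whole is neutral. As drawn, Si6 has three bonds here and S9 has three, one of them S9-H9.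

The right side, `C[SiH:6](C)[S:9]CCc1ccc(F)cc1`, is also a single molecule. Here the former H9 stands on Si6, which has four bonds. S9 has two bonds and carries no hydrogen. Neither atom bears a formal charge.

Both reaction energies are differences between the reactant and the product, each at its lowest located minimum, product side less reactant side; a single level serves throughout, B3LYP-D3(BJ)/def2-SVP in the gas phase, for geometries and harmonic frequencies too; the class is one in which one molecule becomes another.

For this step the calculation gives a reaction energy of -53.8 kcal/mol in electronic energy and of -52.8 kcal/mol with zero-point energy: its correction is +1.0 kcal/mol.

With the count of molecules unchanged no vibration is won from free motion or lost to it; each vibration holds zero-point energy even at absolute zero, and the correction comes from how stiff the vibrations are on either side.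

Leaving the class aside and counting all 17,607 computed steps in which one molecule becomes another, none larger than 26 non-hydrogen atoms, the median of the corrections is 0.0 kcal/mol and four in five fall between -0.9 kcal/mol and +1.9 kcal/mol; for any such step of a class not counted here the rule by the count of molecules lets the electronic reaction energy stand as the estimate; margin 1.9 kcal/mol.

Counting this class alone, 141 steps give a median correction of +0.8 kcal/mol, four in five between +0.7 kcal/mol and +1.0 kcal/mol; the step told here stands at the upper end of that range.

Knowing the class sharpens the estimate: add 0.8 kcal/mol to the electronic reaction energy of a further step to reach the one with zero-point energy, margin 0.2 kcal/mol (how far that range reaches from its median: at least four in five of the counted steps stay within that margin); such a margin covers the correction alone and says nothing of how accurate either reaction energy is.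

Here the rule by the count of molecules leaves -53.8 kcal/mol as it stands, and the calculation gives -52.8 kcal/mol: a gap of 1.0 kcal/mol, inside that rule's margin of 1.9 kcal/mol.

With the class known, -53.8 kcal/mol plus 0.8 kcal/mol comes to -53.0 kcal/mol, which leaves 0.2 kcal/mol to the computed -52.8 kcal/mol, inside the class's margin of 0.2 kcal/mol; here the class's rule comes nearer.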